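Let us start with the groups at the reacting atoms, and here is the drawing to read them from: `[CH2:4]=[S+:8][O-:7].CCC(=O)/[CH:6]=[CH:5]\C>>CCC(=O)[C@H:6]1[CH2:4][S:8][O:7][C@H:5]1C`. As drawn, from left to right, this step is a 1,3-dipolar cycloaddition of a sulfine (a thiocarbonyl oxide) to an alkene. What sits on the alkene `C/[CH:5]=[CH:6]\C(=O)CC`? C6 bears a propanoyl group and one hydrogen, so a ketone carbonyl stands directly on that alkene carbon, while C5 bears a methyl group and one hydrogen. And what do you see in the sulfine `[CH2:4]=[S+:8][O-:7]`? Its carbon C4 is a methylene end with two hydrogens and no other group, double-bonded to S8; S8 carries the formal positive charge, and O7, bonded to S8, carries the formal negative charge. Which bonds change between these two molecules? Two bonds form: C4-C6 and O7-C5. C6-C5 drops to a single bond, and C4-S8 drops to a single bond. What do you get? The product `CCC(=O)[C@H:6]1[CH2:4][S:8][O:7][C@H:5]1C` is a five-membered ring with no formal charges, and it is drawn with C6 and C5 as stereocentres. Barriers are heights above the separated molecules; the barriers told here are electronic energies, all at B3LYP-D3(BJ)/def2-SVP; every structure stays as optimised in the gas phase; a solvent model changes the energy alone. This step's barrier stands at 6.1 kcal/mol in the gas phase and at 8.4 kcal/mol in a conductor-like polarizable continuum model of acetonitrile: the change of medium shifts the barrier by +2.3 kcal/mol. In the class as counted, 492 steps, the barrier shifts by a median of +2.5 kcal/mol, in eight of ten steps by +1.2 kcal/mol to +3.6 kcal/mol; this step, itself counted, lies within that span. If a further step of this class is in question, the barrier in the gas phase plus 2.5 kcal/mol serves as the estimate of the one in the conductor-like model of acetonitrile, in most cases within 1.3 kcal/mol, the farthest that the span runs from its median; such a margin leaves the continuum model's own error aside; more than half of the median shift is margin here (1.3 kcal/mol of 2.5 kcal/mol): the direction carries to a further step, the size much less so. Taking this step as the case, 6.1 kcal/mol plus 2.5 kcal/mol is 8.6 kcal/mol; the barrier computed in the conductor-like model of acetonitrile is 8.4 kcal/mol; the gap, 0.2 kcal/mol, lies inside the margin; the barrier in the gas phase, left as it is, lies 2.3 kcal/mol from the value computed in the conductor-like model of acetonitrile.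

How often such an estimate holds was counted on some computed cases of the class; for further cases it may hold less often.

A basis as small as def2-SVP describes oxidised sulfur poorly. With the geometries unchanged, a better level, ωB97M-V/def2-TZVP, gives this step a gas-phase barrier of 16.2 kcal/mol.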